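`C[B:1](C)[O:7][CH:5]=[CH2:4].C[CH:3]=[O:2]`

Boron B1 in `C[B:1](C)[O:7][CH:5]=[CH2:4]` carries two methyl groups and is bonded to O7. O7 is bonded to C5, and C5 is joined by a double bond to the methylene end C4. In `C[CH:3]=[O:2]` the carbonyl carbon C3 carries one methyl group and one hydrogen, and O2 is its carbonyl oxygen.

What do these atoms do? The step as drawn is `C[B:1](C)[O:7][CH:5]=[CH2:4].C[CH:3]=[O:2]>>C[B:1](C)[O:2][C@H:3](C)[CH2:4][CH:5]=[O:7]`.

The step drawn here, read from left to right, is an aldol addition of a boron enolate to an aldehyde over a ring of six in which boron passes from the enolate's oxygen to the aldehyde's.

Which bonds change? C4-C3 forms, B1-O2 forms and O7-B1 breaks. C5-O7 rises to a double bond, C4-C5 drops to a single bond and O2-C3 drops to a single bond. At the transition state the reacting atoms B1, O2, C3, C4, C5 and O7 form a ring of six atoms, in a chair.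

How high should the barrier be? The forecaster reasoned that boron would act as an internal Lewis acid and polarise the carbonyl as O2 approached. It reasoned that C3 would become a better electrophile and that the oxygen lone pair would make C4 nucleophilic. The forecaster argued that bond making and bond breaking would be coupled around the ring and that charges would never separate. The forecaster thought the two methyl groups would leave boron only moderately acidic and would raise the barrier somewhat. It expected the gas phase to let the oxygen-boron interaction develop early and stabilise the transition state.

And the energy of the whole step? The forecaster reasoned that a new carbon-carbon single bond would be made and that a carbon-carbon double bond would be traded for a carbon-oxygen double bond. It thought that boron would end on a saturated alkoxide oxygen in place of an enol oxygen. It concluded that the net conversion into a saturated aldolate would be downhill.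

What does the saddle point cost? Unless something else is named, an energy here is an electronic energy at ωB97M-V/def2-TZVP on geometries from B3LYP-D3(BJ)/def2-SVP in the gas phase, and a barrier is counted from the separated molecules. The calculation gives a barrier of 3.3 kcal/mol in electronic energy above the separated molecules at ωB97M-V/def2-TZVP//B3LYP-D3(BJ)/def2-SVP in the gas phase. The blind forecast of 8.0 kcal/mol for the barrier in electronic energy above the separated molecules at ωB97M-V/def2-TZVP//B3LYP-D3(BJ)/def2-SVP in the gas phase was 4.7 kcal/mol too high.

What becomes of that figure in other kinds of energy? With vibrations at their zero point, the step has a barrier of 6.3 kcal/mol in electronic energy with zero-point energy above the separated molecules at ωB97M-V/def2-TZVP//B3LYP-D3(BJ)/def2-SVP in the gas phase. Enthalpy comes next, with a barrier of 4.7 kcal/mol in enthalpy above the separated molecules at ωB97M-V/def2-TZVP//B3LYP-D3(BJ)/def2-SVP in the gas phase. For free energy the saddle point stands at a barrier of 20.6 kcal/mol in free energy (harmonic, 1 atm) above the separated molecules at ωB97M-V/def2-TZVP//B3LYP-D3(BJ)/def2-SVP in the gas phase.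

The treatment of low modes after Grimme gives each vibration an entropy between that of a harmonic oscillator and that of a free rotor, closer to the rotor the softer the vibration, and it leaves zero-point energy and enthalpy harmonic. Treated this way, the step has a barrier of 20.3 kcal/mol in free energy (low modes after Grimme, 1 atm) above the separated molecules at ωB97M-V/def2-TZVP//B3LYP-D3(BJ)/def2-SVP in the gas phase.

The last choice is the standard state, which brings a barrier of 18.7 kcal/mol in free energy (harmonic, 1 M) above the separated molecules at ωB97M-V/def2-TZVP//B3LYP-D3(BJ)/def2-SVP in the gas phase. With the low modes after Grimme as well, the step has a barrier of 18.4 kcal/mol in free energy (low modes after Grimme, 1 M) above the separated molecules at ωB97M-V/def2-TZVP//B3LYP-D3(BJ)/def2-SVP in the gas phase.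

Where does the step lead? The path comes to a reaction energy of -21.8 kcal/mol in electronic energy between the minima at the two ends of the path at ωB97M-V/def2-TZVP//B3LYP-D3(BJ)/def2-SVP in the gas phase. The same path has a reaction energy of -21.2 kcal/mol in electronic energy between the minima at the two ends of the path at B3LYP-D3(BJ)/def2-SVP in the gas phase. The two sides as separate molecules have a reaction energy of -26.6 kcal/mol in electronic energy between the separate, relaxed molecules of the two sides at ωB97M-V/def2-TZVP//B3LYP-D3(BJ)/def2-SVP in the gas phase. The blind forecast of -21.0 kcal/mol for the reaction energy in electronic energy between the separate, relaxed molecules of the two sides at ωB97M-V/def2-TZVP//B3LYP-D3(BJ)/def2-SVP in the gas phase was 5.6 kcal/mol too high.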